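In `C=CC[N+:9](=[CH2:2])[O-:7].CC[C:6]#[CH:3]>>C=CC[N:9]1[CH2:2][C:6](CC)=[CH:3][O:7]1`, an allyl group sits on the nitrogen N9 and an ethyl group on the alkyne carbon C6, while C2 and C3 bear hydrogen alone.

As drawn, from left to right, this step is a 1,3-dipolar cycloaddition of a nitrone to an alkyne.

The nitrone `C=CC[N+:9](=[CH2:2])[O-:7]` has three neighbours on N9: the allyl group, attached through its methylene carbon; the methylene end C2, joined by a double bond; and O7, joined by a single bond. N9 bears the formal positive charge and O7 the formal negative charge. C2 carries two hydrogens. The alkyne `[CH:3]#[C:6]CC` has a triple bond between C6 and C3. C6 bears the ethyl group, and C3 is the terminal carbon with its one hydrogen.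

The reacting atoms are C2, N9 and O7 of the nitrone and C6 and C3 of the alkyne. At the transition state they form a ring of five atoms. Two bonds form, and each joins one end of the nitrone's three-atom chain to one alkyne carbon. C2-C6 forms between the methylene end and the ethyl-bearing carbon. O7-C3 forms between the oxygen and the terminal carbon. C2-N9 drops to a single bond, and C6-C3 drops to a double bond. N9-O7 is drawn as a single bond on both sides. The double bond of the allyl group and the ethyl group appear on no list of changing bonds, and both stand unchanged in the product.

The product `C=CC[N:9]1[CH2:2][C:6](CC)=[CH:3][O:7]1` holds a new ring closed by the two new bonds, with a double bond between the ethyl-bearing C6 and C3, the allyl group on N9, and no formal charge on N9 or O7.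

Counted from the separated molecules; in this class two molecules meet at the saddle point; all at B3LYP-D3(BJ)/def2-SVP, geometries and harmonic frequencies too, as ideal gases at 298.15 K and 1 atm each.

A Gibbs free energy of activation adds to the electronic barrier the changes in zero-point energy, thermal enthalpy and, times minus the temperature, entropy.

A correction of +13.3 kcal/mol leads from 9.4 kcal/mol in electronic energy to 22.7 kcal/mol in free energy.

By itself the entropy term is +12.7 kcal/mol: two molecules that moved freely are one unit at the saddle point, and that motion is now vibration.

201 reactions of the class are counted: their median correction is +13.1 kcal/mol, and four of five run from +12.0 kcal/mol to +14.2 kcal/mol; here it lies inside that range.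

Adding 13.1 kcal/mol to the electronic barrier of each of these reactions gave the one in free energy to within 1.1 kcal/mol in at least four cases in five: the margin to keep.

This reaction's own sum, 22.5 kcal/mol, misses the computed 22.7 kcal/mol by 0.2 kcal/mol: inside the margin.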